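Look at the board with me, and start with what sits on each reacting atom. Here is the reaction as drawn: `Cl[C:9]#[N+:6][N-:3]c1ccccc1.CO[CH:2]=[CH2:4]>>CO[C@@H:2]1[N:3](c2ccccc2)[N:6]=[C:9](Cl)[CH2:4]1`. What do you see in the left-hand molecule? A chain of three atoms, C9, N6 and N3. C9 carries a chlorine and is drawn with a triple bond to N6. N6 carries a formal plus charge and has no substituent of its own. N3 carries a formal minus charge and a phenyl ring. And the other molecule? Two carbons joined by a double bond. C2 carries one hydrogen and a methoxy group, attached through its oxygen; C4 is the methylene end, with two hydrogens.

What has to happen to turn these into the right-hand side? Walk round the product ring and you count five atoms: C2, N3, N6, C9, C4, and back to C2. So each end of the three-atom chain meets one carbon of the double bond. Which end meets which? Read it off the labels. C9-C4 forms, so the carbon with the chlorine is joined to the methylene carbon. N3-C2 forms, so the nitrogen with the phenyl ring is joined to the carbon with the methoxy group. Two bonds form in this step.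

What becomes of the old multiple bonds? C4-C2 drops to a single bond. C9-N6 is drawn triple on the left and double on the right, and that double bond stands in the product ring. The formal charges on N6 and N3 are absent from the product as drawn. The chlorine stays on C9, the phenyl ring on N3 and the methoxy group on C2. In the product, C2 carries four different groups: hydrogen, the methoxy oxygen, N3 and C4. At the saddle point, the reacting atoms form a ring of five atoms. How high is the barrier to reach it?

Energies are electronic, at B3LYP-D3(BJ)/def2-SVP; the barrier is counted from the complex of the two partners; each number in a solvent rests on single points at the gas-phase geometries and is set against the gas phase; 0.5 kcal/mol or less counts as about the same. The calculation gives this step a barrier of 5.4 kcal/mol in the gas phase. For acetonitrile, the conductor-like model raises the barrier by 0.5 kcal/mol; SMD raises it by 0.1 kcal/mol: both count as about the same as in the gas phase. For toluene, the conductor-like model raises the barrier by 0.3 kcal/mol; SMD lowers it by 0.3 kcal/mol: both count as about the same as in the gas phase. Acetonitrile and toluene leave the barrier about where the other does, 0.2 kcal/mol apart, both in the conductor-like model. By charge is meant the IAO charge. The labelled atoms are C9, N6 and N3 of the three-atom chain and C2 and C4 of the carbon-carbon double bond: at them C9-C4 and N3-C2 form, C4-C2 drops to a single bond, and C9-N6 is drawn triple on the left and double on the right. The labelled atoms bear 0.17 e less charge, whatever its sign, at the transition state than at the reactant end of the path. In every 100 steps computed alike whose labelled atoms bear over 0.10 e less charge, signs aside, at the transition state, acetonitrile in the conductor-like model lowers the barrier in 31, raises it in 32 and leaves it about the same in 37: this step belongs to the 37 with about the same barrier; in SMD acetonitrile leaves this step's barrier about the same.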